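Start with the groups on the reacting atoms in `O=S(=O)(c1ccccc1)/[CH:6]=[CH:5]/[CH:9]=[CH2:7].N#C[C:3]#[CH:1]>>N#C[C:3]1=[CH:1][CH2:7][CH:9]=[CH:5][C@H:6]1S(=O)(=O)c1ccccc1`. C3 bears the cyano group, and C1 beside it bears a hydrogen. At the other partner, C6 bears the phenylsulfonyl group, C5 and C9 bear hydrogens, and C7 is a methylene end. C7-C1 and C6-C3 form. C5-C6 and C7-C9 each drop to a single bond, and C9-C5 rises to a double bond. C1-C3 goes from triple to double as drawn. The product holds a ring of six carbons.

The step drawn here, read from left to right, is a Diels-Alder reaction with an alkyne as the dienophile.

The forecaster reasoned that the sulfonyl group and the cyano group would leave both partners electron-poor and poorly matched. It reasoned that bending the linear alkyne and coiling the diene would add to the cost. It expected a climb clearly above that of a well-matched pair. The forecaster thought that trading pi bonds for two new sigma bonds would release plenty of energy. It judged that the alkyne would give a bit more than an alkene. It reasoned that lost conjugation of the sulfonyl group would trim the total a little.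

Now for the numbers: unless the sentence names something else, read every energy as electronic energy at ωB97M-V/def2-TZVP on geometries from B3LYP-D3(BJ)/def2-SVP in the gas phase and every barrier as measured from the separated molecules. The saddle point stands at a barrier of 24.4 kcal/mol at ωB97M-V/def2-TZVP//B3LYP-D3(BJ)/def2-SVP in the gas phase, in electronic energy, above the separated molecules. The blind forecast of 25.0 kcal/mol for the barrier in electronic energy above the separated molecules at ωB97M-V/def2-TZVP//B3LYP-D3(BJ)/def2-SVP in the gas phase was 0.6 kcal/mol too high, which counts as a hit.

That is one way of quoting the climb. Adding vibrations at their lowest level, the calculation arrives at a barrier of 25.3 kcal/mol at ωB97M-V/def2-TZVP//B3LYP-D3(BJ)/def2-SVP in the gas phase, in electronic energy with zero-point energy, above the separated molecules. The enthalpy of activation is the heat content of the saddle point minus that of the separated molecules, with thermal energy counted in at constant pressure. Here it comes to a barrier of 24.6 kcal/mol at ωB97M-V/def2-TZVP//B3LYP-D3(BJ)/def2-SVP in the gas phase, in enthalpy, above the separated molecules. Free energy opens with a barrier of 36.8 kcal/mol at ωB97M-V/def2-TZVP//B3LYP-D3(BJ)/def2-SVP in the gas phase, in free energy (harmonic, 1 atm), above the separated molecules. Changing the treatment of the low modes brings a barrier of 37.4 kcal/mol at ωB97M-V/def2-TZVP//B3LYP-D3(BJ)/def2-SVP in the gas phase, in free energy (low modes after Grimme, 1 atm), above the separated molecules. Changing the standard state brings a barrier of 34.9 kcal/mol at ωB97M-V/def2-TZVP//B3LYP-D3(BJ)/def2-SVP in the gas phase, in free energy (harmonic, 1 M), above the separated molecules. With both changes, the figure is a barrier of 35.5 kcal/mol at ωB97M-V/def2-TZVP//B3LYP-D3(BJ)/def2-SVP in the gas phase, in free energy (low modes after Grimme, 1 M), above the separated molecules.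

The method can be swapped as well. Keeping the structures of the saddle point and of the minima on both sides as B3LYP-D3(BJ)/def2-SVP gave them, the barrier in electronic energy above the separated molecules in the gas phase is 14.9 kcal/mol at B3LYP-D3(BJ)/def2-SVP, 23.3 kcal/mol at M06-2X/def2-TZVP, 20.2 kcal/mol at ωB97X-D/def2-SVP, 23.7 kcal/mol at ωB97X-D/def2-TZVP and 24.4 kcal/mol at ωB97M-V/def2-TZVP. Going step by step from the geometry's own level, in electronic energy in the gas phase, the change from B3LYP-D3(BJ)/def2-SVP to ωB97X-D/def2-SVP//B3LYP-D3(BJ)/def2-SVP raises the barrier, counted from the separated molecules, by 5.3 kcal/mol. Likewise, in electronic energy in the gas phase, the change from B3LYP-D3(BJ)/def2-SVP to ωB97X-D/def2-TZVP//B3LYP-D3(BJ)/def2-SVP raises the barrier, counted from the separated molecules, by 8.8 kcal/mol. In the same way, in electronic energy in the gas phase, the change from B3LYP-D3(BJ)/def2-SVP to M06-2X/def2-TZVP//B3LYP-D3(BJ)/def2-SVP raises the barrier, counted from the separated molecules, by 8.4 kcal/mol.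

Solvent comes last. The barrier, counted from the separated molecules, moves by 0.1 kcal/mol on the way from the gas phase into a conductor-like polarizable continuum model of toluene, at B3LYP-D3(BJ)/def2-SVP, in electronic energy: the two values count as about the same. Likewise, the barrier, counted from the separated molecules, moves by 0.8 kcal/mol on the way from the gas phase into the SMD (solvation model based on density) continuum model of toluene, at B3LYP-D3(BJ)/def2-SVP, in electronic energy: the two values count as about the same. For the other medium, the barrier, counted from the separated molecules, moves by 0.1 kcal/mol on the way from the gas phase into a conductor-like polarizable continuum model of acetonitrile, at B3LYP-D3(BJ)/def2-SVP, in electronic energy: the two values count as about the same, while the barrier, counted from the separated molecules, falls by 1.7 kcal/mol on the way from the gas phase into the SMD (solvation model based on density) continuum model of acetonitrile, at B3LYP-D3(BJ)/def2-SVP, in electronic energy.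

The step ends in the ring. The path closes with a -66.7 kcal/mol reaction energy at ωB97M-V/def2-TZVP//B3LYP-D3(BJ)/def2-SVP in the gas phase, in electronic energy, between the minima at the two ends of the path. The geometry's own level gives a -68.5 kcal/mol reaction energy at B3LYP-D3(BJ)/def2-SVP in the gas phase, in electronic energy, between the minima at the two ends of the path. The two sides come to a -69.1 kcal/mol reaction energy at ωB97M-V/def2-TZVP//B3LYP-D3(BJ)/def2-SVP in the gas phase, in electronic energy, between the separate, relaxed molecules of the two sides. The blind forecast of -42.0 kcal/mol for the reaction energy in electronic energy between the separate, relaxed molecules of the two sides at ωB97M-V/def2-TZVP//B3LYP-D3(BJ)/def2-SVP in the gas phase was 27.1 kcal/mol too high.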